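`C[C:1](Cl)=[C:7]=O.COC(C)=[C:2]=[O:6]`

Straight off the drawing, C1 carries a methyl group and a chlorine, and the carbon next to C2 carries a methoxy group and a methyl group: `C[C:1](Cl)=[C:7]=O.COC(C)=[C:2]=[O:6]>>CO/C(C)=[C:2]1/[C@:1](C)(Cl)[C:7](=O)[O:6]1`. The step drawn here, read from left to right, is a [2+2] cycloaddition of two ketenes to a 4-alkylidene beta-lactone (the diketene type). On the left stand two separate ketenes. The one with the chlorine, `C[C:1](Cl)=[C:7]=O`, has C1 double-bonded to C7, and C7 double-bonded to its oxygen. The one with the methoxy group, `COC(C)=[C:2]=[O:6]`, has its substituted carbon double-bonded to C2, and C2 double-bonded to O6. On the right stands one molecule, `CO/C(C)=[C:2]1\[O:6][C:7](=O)[C@@:1]1(C)Cl`, with a four-membered ring. The ring atoms are C1, C2, O6 and C7. Two bonds are new: C1-C2 forms between the substituted carbon of the chlorine-bearing ketene and the central carbon of its partner, and C7-O6 forms between the central carbon of the chlorine-bearing ketene and the oxygen of its partner. C1-C7 drops to a single bond, and C2-O6 drops to a single bond. In the product, C1 is a stereocentre with four different partners: the methyl group, the chlorine, C2 and C7. C7 carries its own oxygen as a carbonyl group. The double bond outside the ring runs from C2 to the carbon with the methoxy group. The two levels differ in how the energy is computed, not in the structures: the geometries are those of B3LYP-D3(BJ)/def2-SVP; each reaction energy is taken between the separate, relaxed molecules of the two sides; all energies are electronic energies in the gas phase. This step's reaction energy reads -45.6 kcal/mol at M06-2X/def2-TZVP and -47.6 kcal/mol at ωB97M-V/def2-TZVP; the shift is -2.0 kcal/mol. In this class, with 134 steps counted, the median shift is -1.9 kcal/mol and eight of ten fall between -2.5 kcal/mol and -1.3 kcal/mol; not among those counted, this step lies inside that span. Given a further step of the class, the reaction energy at ωB97M-V/def2-TZVP is estimated as the one at M06-2X/def2-TZVP less 1.9 kcal/mol, with a margin of 0.6 kcal/mol (how far that span reaches from its median); it is the shift's spread that the margin measures: how near either level comes to the true value is another matter. On this step: -45.6 kcal/mol less 1.9 kcal/mol gives -47.5 kcal/mol, where ωB97M-V/def2-TZVP gives -47.6 kcal/mol, 0.1 kcal/mol away, inside the margin.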